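I start with what sits on the reacting atoms in this drawing: `CC[N+:5](=[CH2:7])[O-:9].C[C:2]#[C:8]c1ccccn1>>CC[N:5]1[CH2:7][C:8](c2ccccn2)=[C:2](C)[O:9]1`. On the left, C7 is a bare methylene end on N5. N5 also carries an ethyl group and O9. In the other partner, C2 carries a methyl group and C8 carries a pyridine ring. Two bonds form: C7-C8 and O9-C2. C7-N5 drops to a single bond. C8 and C2 stay joined by a double bond in the product. N5, C7, C8, C2 and O9 make up its ring of five atoms.

The step drawn here, read from left to right, is a 1,3-dipolar cycloaddition of a nitrone to an alkyne.

Before any figure, I take the forecaster's line. The forecaster reasoned that the open methylene end would make this nitrone about as reactive as such dipoles get. The internal alkyne should cost a little. The forecaster judged that two pi bonds would become two sigma bonds and a conjugated ring. That should make the step run strongly downhill.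

Now I fix the convention: here the level is ωB97M-V/def2-TZVP//B3LYP-D3(BJ)/def2-SVP in the gas phase, energies are told in electronic energy and a barrier is measured from the separated molecules, save where something else is named. I commit to the plain climb first. The calculation gives a barrier of 10.5 kcal/mol at ωB97M-V/def2-TZVP//B3LYP-D3(BJ)/def2-SVP in the gas phase, in electronic energy, above the separated molecules. The blind forecast of 16.0 kcal/mol for the barrier in electronic energy above the separated molecules at ωB97M-V/def2-TZVP//B3LYP-D3(BJ)/def2-SVP in the gas phase came out 5.5 kcal/mol too high.

That is my base. I keep the same saddle point and change the kind of energy, one at a time. Zero-point energy comes in, and I write down a barrier of 11.7 kcal/mol at ωB97M-V/def2-TZVP//B3LYP-D3(BJ)/def2-SVP in the gas phase, in electronic energy with zero-point energy, above the separated molecules. The enthalpy of activation is the heat content of the saddle point minus that of the starting molecules. For this step I note a barrier of 11.2 kcal/mol at ωB97M-V/def2-TZVP//B3LYP-D3(BJ)/def2-SVP in the gas phase, in enthalpy, above the separated molecules. Free energy is the next kind, and I get a barrier of 24.5 kcal/mol at ωB97M-V/def2-TZVP//B3LYP-D3(BJ)/def2-SVP in the gas phase, in free energy (harmonic, 1 atm), above the separated molecules. Now the low modes. Their treatment after Grimme leaves me with a barrier of 25.3 kcal/mol at ωB97M-V/def2-TZVP//B3LYP-D3(BJ)/def2-SVP in the gas phase, in free energy (low modes after Grimme, 1 atm), above the separated molecules. Then the standard state. The harmonic treatment there stands at a barrier of 22.6 kcal/mol at ωB97M-V/def2-TZVP//B3LYP-D3(BJ)/def2-SVP in the gas phase, in free energy (harmonic, 1 M), above the separated molecules. With the Grimme treatment I have a barrier of 23.4 kcal/mol at ωB97M-V/def2-TZVP//B3LYP-D3(BJ)/def2-SVP in the gas phase, in free energy (low modes after Grimme, 1 M), above the separated molecules.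

Next question: where does the count begin? The two partners can also sit in a complex, and that minimum is a zero of its own. Counting from it, I find a barrier of 19.1 kcal/mol at ωB97M-V/def2-TZVP//B3LYP-D3(BJ)/def2-SVP in the gas phase, in electronic energy, above the complex of the two partners. I repeat that count for the Grimme free energy and reach a barrier of 20.3 kcal/mol at ωB97M-V/def2-TZVP//B3LYP-D3(BJ)/def2-SVP in the gas phase, in free energy (low modes after Grimme, 1 atm), above the complex of the two partners.

Last question: where does the step lead?

The path has a -44.3 kcal/mol reaction energy at ωB97M-V/def2-TZVP//B3LYP-D3(BJ)/def2-SVP in the gas phase, in electronic energy, between the minima at the two ends of the path.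

It also has a -41.0 kcal/mol reaction energy at B3LYP-D3(BJ)/def2-SVP in the gas phase, in electronic energy, between the minima at the two ends of the path.

The step has a -54.7 kcal/mol reaction energy at ωB97M-V/def2-TZVP//B3LYP-D3(BJ)/def2-SVP in the gas phase, in electronic energy, between the separate, relaxed molecules of the two sides.

The blind forecast of -42.0 kcal/mol for the reaction energy in electronic energy between the separate, relaxed molecules of the two sides at ωB97M-V/def2-TZVP//B3LYP-D3(BJ)/def2-SVP in the gas phase came out 12.7 kcal/mol too high.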